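The reactant `C[c:7]1[c:4](N)[cH:8]o[c:6]1N` is a five-membered ring holding one oxygen atom. C6 and C8 are the two ring carbons bonded to that oxygen. C6 carries an amino group, C8 carries a hydrogen atom. C7, the ring neighbour of C6, bears the methyl group, and C4, which sits between C7 and C8, bears the second amino group.

Which bonds must change to reach the product `C[C:7]1=[C:4](N)[C@H:8]2O[C@@:6]12N`? A new bond, C6-C8, forms across the ring. With the oxygen atom that both carbons already hold, this closes a ring of three atoms, and C6, C7, C4 and C8 are left as a ring of four atoms that shares the new bond with it. As drawn, C6-C7 drops to a single bond, C4-C7 rises to a double bond, and C4-C8 drops to a single bond. The labelled reaction is `C[c:7]1[c:6](N)o[cH:8][c:4]1N>>C[C:7]1=[C:4](N)[C@H:8]2O[C@:6]21N`.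

What would one expect from these structures alone? The forecaster reasoned that the diene part of the ring would have to close onto itself in a sense that the orbital phases of the ground state disfavour. It reasoned further that the stabilization of the conjugated five-membered ring would be given up while two small fused rings are built, so that the product should stand high above the reactant. The forecaster thought that the amino groups and the methyl group could soften the crossing somewhat but should leave the barrier very high. The forecaster argued that the new bond would have to be almost complete at the top, so the transition state should look like the product. With a single bond being made and no plateau in view, a path in one continuous stage was expected.

Two conventions come before the numbers. On energies, unless something else is named, an energy here is an electronic energy at B3LYP-D3(BJ)/def2-SVP in the gas phase, and a barrier is counted from the minimum at the reactant end of the path. On bonds, the bond orders are of Wiberg's kind, in the IAO basis.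

Where do C6 and C8 stand at the start of the stretch? The calculation gives a clear reading there: at 1% of the stretch of the path in which the bonds change the electronic energy at B3LYP-D3(BJ)/def2-SVP in the gas phase is 72.2 kcal/mol above the minimum at the reactant end of the path, with C6-C8 at 2.07 Å (bond order 0.15).

Where does the top of the path lie? According to the calculation, the transition state lies at 44% of the stretch of the path in which the bonds change. On its position, the blind forecast that the transition state would be late does not hold: judged by how far the bond changes have come, the transition state is central.

How high is that top? The calculation gives a barrier of 77.7 kcal/mol in electronic energy above the minimum at the reactant end of the path at B3LYP-D3(BJ)/def2-SVP in the gas phase. On the same geometries the second method gives a barrier of 76.0 kcal/mol in electronic energy above the minimum at the reactant end of the path at ωB97M-V/def2-TZVP//B3LYP-D3(BJ)/def2-SVP in the gas phase. On the height, the blind forecast of 55.0 kcal/mol for the barrier in electronic energy above the minimum at the reactant end of the path at B3LYP-D3(BJ)/def2-SVP in the gas phase came out 22.7 kcal/mol too low.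

What does the new bond look like beyond the top? The distance between the two carbons next to oxygen is again the thing to watch, and the calculation finds that at 72% of the stretch of the path in which the bonds change the electronic energy at B3LYP-D3(BJ)/def2-SVP in the gas phase is 73.2 kcal/mol above the minimum at the reactant end of the path, with C6-C8 at 1.65 Å (bond order 0.73).

Does the path pause anywhere on the way? On its shape, the blind forecast that the path would run in one stage holds: the path runs in one stage.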